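Question: for `N[C:3](=O)[C:8](=O)[NH2:9]>>O=[C:8]=[NH:9].N[CH:3]=O`, which bonds change, how far has each come at the saddle point, and how high is the barrier?

The reactant `N[C:3](=O)[C:8]([NH2:9])=O` holds two amide groups joined carbon to carbon through C3-C8. Each of C3 and C8 bears a carbonyl oxygen and an amino nitrogen; N9 is the amino nitrogen on C8, and H9 is one of its hydrogens. On the product side stand `[NH:9]=[C:8]=O` and `N[CH:3]=O`. Reading the two drawings side by side, C3-C8 breaks, N9-H9 breaks, and C3-H9 forms. The amide group on C3 keeps its nitrogen and oxygen and takes H9 in place of C8. The reacting atoms C3, C8, N9 and H9 form a ring of four atoms at the transition state. Three questions are open. How long are the three bonds in that ring? Which of the two bonds at C3 has changed further? How much energy does the step ask for?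

Bond orders (Wiberg, IAO basis) and IAO charges are ours, at B3LYP-D3(BJ)/def2-SVP on the geometries of the data set of Grambow, Pattanaik and Green, as is any energy named at that level. The saddle point and the energies at B97-D3/def2-mSVP are that set's own: electronic energies with zero-point energy in the gas phase, each side as the set optimised it, the molecules of a side together as one complex. The set checked that the motion of the imaginary mode fits the bonds that change, and it reports no path followed down from the saddle point.

For reference, the optimised structures have C3-C8 measuring 1.55 Å in the reactant and N9-H9 measuring 1.02 Å. The four-membered ring shows C3-H9 at 1.42 Å and N9-H9 at 1.31 Å and C3-C8 at 2.11 Å at the transition state. On the bond orders: C3-C8 has made 67% of its change in bond order, and C3-H9 has made 40% of its change in bond order. For the two bonds at C3, C3-C8 is further along than C3-H9 at the transition state. The bond from nitrogen to hydrogen is described by its own share: N9-H9 has made 55% of its change in bond order at the transition state. The drawn single bond between C8 and N9 appears as C8-N9 with a bond order of 1.54. Where does the saddle point stand between the two sides? In the calculation, the three forming and breaking bonds have made 54% of their change in bond order on average, and the saddle point is central. What moves in the imaginary mode is a matter of H9 and the ring, and the vibrational analysis has a single imaginary frequency of 1917i cm-1.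

Now the energies. The computed climb is a 79.2 kcal/mol barrier above the reactant. Comparing the two sides yields a 13.5 kcal/mol reaction energy. For the back reaction the data set has a reverse barrier above the products' complex that comes to 65.7 kcal/mol.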